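Start with the drawing, and with what sits on the atoms that react: `C[C:7](=[O:2])[CH:6]=[C:4]=[O:1].FC(F)(F)[C:5]#[CH:3]>>C[c:7]1[o:2][c:5](C(F)(F)F)[cH:3][c:4](=[O:1])[cH:6]1`. As drawn, from left to right, this step is a [4+2] cycloaddition of an alpha-oxoketene with an alkyne to a 4H-pyran-4-one.

The alpha-oxoketene `C[C:7](=[O:2])[CH:6]=[C:4]=[O:1]` carries a methyl group on C7, and C7 also holds the ketone oxygen O2 by a double bond. Next along the chain stands C6, which bears one hydrogen and is doubly bonded to the ketene carbon C4. That carbon holds O1 by a double bond and bears no hydrogen. So the chain O2, C7, C6, C4 has an oxygen at one end and a ketene carbon at the other. The alkyne `FC(F)(F)[C:5]#[CH:3]` has two reacting carbons joined by the triple bond C5-C3. C3 is the end of the alkyne and bears one hydrogen, while C5 bears the trifluoromethyl group. Neither molecule has a ring as drawn, and neither carries a formal charge.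

The oxygen end of the chain meets C5, the carbon with the trifluoromethyl group. The ketene end meets C3, the carbon with the hydrogen. Two bonds form, O2-C5 and C4-C3. Along the old chain, O2-C7 drops to a single bond, C7-C6 rises to a double bond and C6-C4 drops to a single bond. In the alkyne part, C5-C3 drops to a double bond.

The new ring is six-membered and has O2 as its one oxygen. In it, C7 bears the methyl group, C5 the trifluoromethyl group, C6 and C3 a hydrogen each, and C4 bears O1 as a carbonyl oxygen outside the ring.

Counted from the separated molecules; in this class two molecules meet at the saddle point; all at B3LYP-D3(BJ)/def2-SVP in the gas phase, the geometries and harmonic frequencies too. The energy that vibrations keep at absolute zero, the zero-point energy, differs between starting point and saddle point: that difference is added. A correction of +0.9 kcal/mol leads from 14.7 kcal/mol in electronic energy to 15.6 kcal/mol with zero-point energy. Over 239 counted reactions of the class: a median of +1.0 kcal/mol, +0.7 kcal/mol to +1.3 kcal/mol for four in five. Adding 1.0 kcal/mol to the electronic barrier of each of these reactions gave the one with zero-point energy to within 0.3 kcal/mol in at least four cases in five: the margin to keep. This reaction's own sum, 15.7 kcal/mol, misses the computed 15.6 kcal/mol by 0.1 kcal/mol: inside the margin. On the same geometries the more reliable ωB97M-V/def2-TZVP gives this step an electronic barrier of 22.7 kcal/mol.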